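Where on its path does the saddle point of `C[c:5]1[n:1][cH:9][cH:2][n:8][n:6]1.CS[CH:10]=[CH2:4]>>CS[C@H:10]1[C@H:2]2[CH:9]=[N:1][C@:5](C)([N:6]=[N:8]2)[CH2:4]1` lie, and where does that place this step among steps of its kind?

The bonds to be made are C5-C4 and C2-C10, and as drawn no bond is broken outright. Seven further bonds stay in place and are redrawn as single or double. Each of the two new bonds joins a carbon of the six-membered ring to one end of the carbon-carbon double bond. The step drawn here, read from left to right, is a Diels-Alder reaction of an azine with an alkene.

The azine, `C[c:5]1[n:1][cH:9][cH:2][n:8][n:6]1`, is a six-membered ring of three nitrogen atoms and three carbon atoms. N6 and N8 stand side by side in it, and N1 stands alone, with C5 on one side and C9 on the other. The two reacting ring carbons, C5 and C2, lie opposite each other, with N6 and N8 on one side of the ring and N1 and C9 on the other. C5 carries a methyl group and has a nitrogen neighbour on each side, N1 and N6. C2 carries a hydrogen and has N8 and C9 as neighbours, and C9 carries a hydrogen as well.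

The alkene, `CS[CH:10]=[CH2:4]`, has a methylthio group on C10, with the sulfur bonded directly to that carbon, and C4 is a plain methylene end. C5 bonds to the methylene end C4, and C2 bonds to C10. The carbon with the sulfur group therefore comes to stand beside C2, and the methylene beside the methyl-bearing C5.

In the product, `CS[C@H:10]1[C@H:2]2[CH:9]=[N:1][C@:5](C)([N:6]=[N:8]2)[CH2:4]1`, C5 and C2 are bridgeheads of a bicyclic skeleton, linked by three two-atom bridges: N6-N8, N1-C9 and C4-C10. N6-N8 rises to a double bond, and so does N1-C9. C5-N6, N8-C2, C5-N1, C9-C2 and C4-C10 each drop to a single bond. C5 now holds the methyl group, N1, N6 and C4, while C2 holds its hydrogen, N8, C9 and C10. All three nitrogen atoms stay in the product, and C10, C2 and C5 are drawn as stereocentres.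

At B3LYP-D3(BJ)/def2-SVP in the gas phase: electronic energies, counted from the complex of the two partners; a bond's progress is the share made of its change in Wiberg bond order between the path's two ends. The barrier comes to 25.7 kcal/mol, the reaction energy to -3.7 kcal/mol. At the saddle point C5-C4 measures 2.00 Å (bond order 0.48) and C2-C10 measures 2.23 Å (bond order 0.35). At the saddle point the two forming bonds have come 44% of their way on the mean; its class, 210 steps computed alike, has a median of 42%, with eight of ten from 39% to 44%: this step lies at the upper edge of that span, within a point of its end. Cut in two at their median reaction energy, -7.0 kcal/mol, these steps part so: the more downhill half has its saddle points at a median of 41%, the other half at 43%: in this class the bonds have come less far at the saddle points of the more downhill steps; this step is of the less downhill half. Three classes computed alike, in the order of their median reaction energies, each with that median and with the median of how far the bonds have come at its saddle points: a Diels-Alder reaction, 3,848 steps: -34.9 kcal/mol, 35%; a hetero-Diels-Alder reaction of a diene with a heterodienophile, 614 steps: -15.4 kcal/mol, 43%; this step's class, 210 steps: -7.0 kcal/mol, 42%. In this step's class the bonds have come within 3 points of the class's median in eight of ten or more of the steps: so much to allow for on a next step of the class; less far the more downhill that next step is. B3LYP-D3(BJ)/def2-SVP puts this step's reaction energy too high: on the same geometries ωB97M-V/def2-TZVP gives -10.2 kcal/mol. At ωB97M-V/def2-TZVP the median reaction energy for this step's class would be about -13 kcal/mol in place of -7.0 kcal/mol.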